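The groups on and next to the reacting atoms can be read from the reaction as drawn, `COC(=O)[c:8]1c(=O)o[cH:9][cH:5][cH:3]1.COC(=O)O[CH:6]=[CH2:4]>>COC(=O)O[C@@H:6]1[C@@:8]2(C(=O)OC)C(=O)O[C@H:9]([CH:5]=[CH:3]2)[CH2:4]1`. The step drawn here, read from left to right, is a Diels-Alder reaction of a 2-pyrone with an alkene.

The pyrone `COC(=O)[c:8]1[cH:3][cH:5][cH:9]oc1=O` is a six-membered ring of five carbons and one oxygen, with a lactone carbonyl carbon between that oxygen and C8. C8 bears a methyl ester group and is also bonded to the lactone carbonyl carbon and to C3, so two carbonyl groups sit directly on this reacting atom. C9, the other reacting atom of the ring, bears one hydrogen and is bonded to the ring oxygen and to C5. C3 and C5 each carry one hydrogen. The alkene `[CH2:4]=[CH:6]OC(=O)OC` is methyl vinyl carbonate: C6 bears one hydrogen and the oxygen of the methyl carbonate group, and C4 is a methylene end.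

Two bonds form, C8-C6 and C9-C4, so the alkene carbon bearing the carbonate oxygen joins the carbon bearing the ester group, and the methylene end joins the carbon next to the ring oxygen. In the same step C6-C4 drops to a single bond, as do C8-C3 and C5-C9, and C3-C5 rises to a double bond.

The product `COC(=O)O[C@H:6]1[CH2:4][C@H:9]2[CH:5]=[CH:3][C@:8]1(C(=O)OC)C(=O)O2` holds a new six-membered carbon ring, made up of C8, C6, C4, C9, C5 and C3, with the lactone unit bridging C8 and C9, which makes it a bicyclic lactone. C8 now carries the ester group, the lactone carbonyl carbon, C3 and C6, and it bears no hydrogen. C6 keeps the carbonate oxygen, and C9 keeps the ring oxygen and gains C4. The product as drawn has a defined configuration at C6, C8 and C9.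

Barriers from the separated molecules, in electronic energy, in the gas phase, on geometries optimised at B3LYP-D3(BJ)/def2-SVP. At M06-2X/def2-TZVP this step's barrier is 15.6 kcal/mol, at ωB97M-V/def2-TZVP 15.5 kcal/mol: a move by -0.1 kcal/mol. Eight of ten of the 31 steps of its class computed alike show a move between -0.4 kcal/mol and +0.5 kcal/mol, with a median of 0.0 kcal/mol: this step lies inside that span. A small median move, 0.0 kcal/mol: on a next step of this class computed alike allow for 0.5 kcal/mol around the barrier at M06-2X/def2-TZVP with the median added: so near the sum came to the barrier at ωB97M-V/def2-TZVP in eight of ten or more of these steps. This step's own sum, 15.6 kcal/mol, misses its barrier at ωB97M-V/def2-TZVP by 0.1 kcal/mol: within the allowance.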